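A: Read the reactant as drawn, `CC(C)=[CH:4][CH2:2][C:7](N)=[O:9]`. C4 is an alkene carbon whose double-bond partner carries two methyl groups. C2 is the methylene between C4 and C7. C7 is the amide carbon, bearing the amino group and the doubly bonded O9.

B: And the product?

A: `CC(C)=[CH:4][O:9][C:7](N)=[CH2:2]`. The alkenyl carbon C4 now sits on O9, and C2 has become a terminal methylene on C7. The amino group stays on C7, and the dimethyl-substituted double bond at C4 is untouched as drawn.

B: Then name the bonds.

A: C4-O9 forms. C4-C2 breaks. C7-C2 rises to a double bond. C7-O9 drops to a single bond. The alkenyl group moves from carbon to oxygen across C7.

B: Which atoms are involved at the saddle point?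

A: C4, C2, C7 and O9; at the transition state the reacting atoms form a ring of four atoms.

B: How high is the barrier for such a shift, and how does the number depend on the level at which it is evaluated?

A: The convention comes before any number: barriers are counted from the minimum at the reactant end of the path; unless something else is named they are given in electronic energy, in the gas phase, at B3LYP-D3(BJ)/def2-SVP. The saddle point and the minima on both sides were optimised there, and every other level is a single point on those structures.

B: Start with the level of the geometries, then.

A: For the climb the calculation finds an 86.2 kcal/mol barrier in electronic energy above the minimum at the reactant end of the path at B3LYP-D3(BJ)/def2-SVP in the gas phase. The product end is described by a reaction energy in electronic energy between the minima at the two ends of the path at B3LYP-D3(BJ)/def2-SVP in the gas phase that comes to 29.0 kcal/mol.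

B: What if the dispersion term is left out?

A: That leaves an 85.8 kcal/mol barrier in electronic energy above the minimum at the reactant end of the path at B3LYP/def2-SVP//B3LYP-D3(BJ)/def2-SVP in the gas phase. As for the term itself, at B3LYP-D3(BJ)/def2-SVP, in electronic energy, the D3(BJ) dispersion term moves the barrier, counted from the minimum at the reactant end of the path, by 0.4 kcal/mol, which counts as about the same. The two ends of the path then show a reaction energy in electronic energy between the minima at the two ends of the path at B3LYP/def2-SVP//B3LYP-D3(BJ)/def2-SVP in the gas phase that comes to 27.8 kcal/mol.

B: Next in the series of names?

A: The single points there yield an 88.5 kcal/mol barrier in electronic energy above the minimum at the reactant end of the path at M06-2X/def2-TZVP//B3LYP-D3(BJ)/def2-SVP in the gas phase. For the shift, set against B3LYP-D3(BJ)/def2-SVP, M06-2X/def2-TZVP//B3LYP-D3(BJ)/def2-SVP raises the barrier, counted from the minimum at the reactant end of the path, by 2.3 kcal/mol, both in electronic energy in the gas phase. The accompanying result for the two minima is a reaction energy in electronic energy between the minima at the two ends of the path at M06-2X/def2-TZVP//B3LYP-D3(BJ)/def2-SVP in the gas phase that comes to 27.1 kcal/mol.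

B: And the remaining level?

A: Its single points come out with an 87.8 kcal/mol barrier in electronic energy above the minimum at the reactant end of the path at ωB97M-V/def2-TZVP//B3LYP-D3(BJ)/def2-SVP in the gas phase, alongside a reaction energy in electronic energy between the minima at the two ends of the path at ωB97M-V/def2-TZVP//B3LYP-D3(BJ)/def2-SVP in the gas phase that comes to 29.4 kcal/mol.

B: What is the shift against the level of the geometries?

A: Here, set against B3LYP-D3(BJ)/def2-SVP, ωB97M-V/def2-TZVP//B3LYP-D3(BJ)/def2-SVP raises the barrier, counted from the minimum at the reactant end of the path, by 1.6 kcal/mol, both in electronic energy in the gas phase.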